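`CC(=O)OC[N+:8]([BH-:3](C)C)=[CH2:2]>>CC(=O)OC[N:8]([B:3](C)C)[CH3:2]`

`C[BH-:3](C)[N+:8](C1CCC1)=[CH2:2]>>C[B:3](C)[N:8](C1CCC1)[CH3:2]`

The pair shown is made of two reactions of a single class: from left to right as drawn, a hydride shift from boron to carbon in the Lewis adduct of a borane and an imine each time.

The single change between the two structures is the group on N8: the acetoxymethyl member carries an acetoxymethyl group there, the cyclobutyl member a cyclobutyl group. In the acetoxymethyl group, a methylene carbon links N8 to the oxygen of an ester group; in the cyclobutyl group, one carbon of a four-membered ring is bonded to N8. On the left-hand side of each reaction stands the adduct, in which N8 bears a formal positive charge and a double bond to the methylene carbon C2, while B3 bears a formal negative charge and carries H3. On the right-hand side stands a neutral molecule with no formal charges, in which C2 is a methyl carbon and B3 is three-coordinate. In both members, the right-hand side has the H3-C2 bond, which the left-hand side lacks; the B3-H3 bond is lost, and C2-N8 drops to a single bond. On each side of each reaction, the changed group stands directly on N8, an atom whose bonds change, and its attached carbon lies two bonds from C2 and two from B3.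

Either member's reaction energy is a difference between the reactant and the product, each at its lowest located minimum: right-hand side less left-hand side; reaction energies are ranked with their signs, the more negative being the lower, and not ranked at 1.0 kcal/mol or less apart; the four reaction energies are electronic energies, computed for the gas phase; the structures of reactants and products were optimised once, at B3LYP-D3(BJ)/def2-SVP, and both levels use them.

At M06-2X/def2-TZVP the reaction energy of the acetoxymethyl member is -39.4 kcal/mol and that of the cyclobutyl member -34.8 kcal/mol; the two differ by 4.6 kcal/mol, with the acetoxymethyl member the lower.

At ωB97M-V/def2-TZVP, -39.5 kcal/mol is computed as the reaction energy of the acetoxymethyl member, -35.0 kcal/mol as that of the cyclobutyl member; the two differ by 4.5 kcal/mol, with the acetoxymethyl member the lower.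

Run the cyclobutyl member's reaction forwards and the acetoxymethyl member's backwards, on paper: the energy of that exchange is the cyclobutyl member's reaction energy less the acetoxymethyl member's.

The acetoxymethyl member's reaction energy shifts by -0.1 kcal/mol between M06-2X/def2-TZVP and ωB97M-V/def2-TZVP; the cyclobutyl member's shifts by -0.2 kcal/mol; the difference was +4.6 kcal/mol and becomes +4.5 kcal/mol: a change of 0.1 kcal/mol.

Within the class (115 counted pairs from 80 reactions), by size, reaction energies shift by 0.6 kcal/mol in the median and differences change by 0.2 kcal/mol; eight in ten differences change by no more than 0.4 kcal/mol; ranking is possible at M06-2X/def2-TZVP for 82 pairs: at ωB97M-V/def2-TZVP the ranking comes out the same in 78, opposite in none, too close to call in 4; this pair is part of that count.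

For a pair of the class that was not counted, take the difference as it stands at M06-2X/def2-TZVP and use that value at ωB97M-V/def2-TZVP: eight pairs out of ten stay within 0.4 kcal/mol; the lower member stays the lower in 78 of 82 pairs that can be ranked; single reaction energies are shifted at least twice as much, 0.6 kcal/mol against 0.2 kcal/mol in the median; the 0.4 kcal/mol reflects how the differences scatter, not how accurate either level is.

For this pair the rule is off by 0.1 kcal/mol, a miss within the 0.4 kcal/mol that covers eight pairs in ten; the acetoxymethyl member stays the lower member, at M06-2X/def2-TZVP and at ωB97M-V/def2-TZVP.

How often such an estimate holds was counted on some computed cases of the class; for further cases it may hold less often.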